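`C/[N+:2]([CH2-:4])=[CH:8]/C#N.CS[C:3]#[C:1]C`

Two bonds have to be made, C8-C3 and C4-C1, and no bond breaks outright, as you can read off `C/[N+:2]([CH2-:4])=[CH:8]/C#N.CS[C:3]#[C:1]C>>CS[C:3]1=[C:1](C)[CH2:4][N:2](C)[C@H:8]1C#N`. What else changes as drawn? C3-C1 drops from a triple to a double bond.

Now look at each partner in turn. What is `[CH2-:4]/[N+:2](C)=[CH:8]\C#N`? It is a chain of three atoms, C4, N2 and C8. N2 carries a methyl group and a formal positive charge. C4 is a methylene end with a formal negative charge. C8 carries one hydrogen and the cyano group, and it is doubly bonded to N2. And `C[C:1]#[C:3]SC`? It has a triple bond with two different ends: C3 bears the methylthio group and C1 bears a methyl group.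

You have two ends on each side, so which end meets which? The drawing of `CS[C:3]1=[C:1](C)[CH2:4][N:2](C)[C@H:8]1C#N` answers that. C3 is bonded to C8, which puts the carbon with sulfur next to the carbon with the cyano group. C1 is bonded to C4, which puts the carbon with the methyl group next to the methylene. That product is a five-membered ring with one nitrogen in it. Its nitrogen has three single bonds, to the methyl group, to C4 and to C8, and no formal charge is drawn anywhere in it. C8 has become a stereocentre, with the configuration as drawn. How high is the pass from the two partners to that ring?

Each number in a solvent rests on single points at the gas-phase geometries, in electronic energy at B3LYP-D3(BJ)/def2-SVP, and is set against the gas phase; the barrier is counted from the complex of the two partners; up to 0.5 kcal/mol counts as about the same. For this step the calculation gives a barrier of 9.7 kcal/mol in the gas phase. On this path, C8 and C4 are the two carbon ends of the chain that take up the new bonds. In the conductor-like model acetonitrile lowers the barrier by 0.1 kcal/mol and toluene lowers it by 0.1 kcal/mol: both count as about the same as in the gas phase. In SMD acetonitrile raises the barrier by 0.1 kcal/mol and toluene leaves it unchanged to the tenth of a kcal/mol: both count as about the same as in the gas phase. C3 keeps its methylthio group and C1 keeps its methyl group in the same step. Which of the two continuum models is used, the conductor-like one or SMD, moves the barrier by no more than 0.5 kcal/mol for either solvent. C8 keeps its hydrogen and its cyano group on the way into the ring. Charges are IAO charges. The labelled atoms as drawn are C1 and C3, the two carbons of the triple bond, C4, the methylene end, N2, the nitrogen, and C8, the carbon with the cyano group; at them C8-C3 and C4-C1 form and C3-C1 drops to a double bond. At the transition state the labelled atoms bear about as much charge, signs aside, as at the reactant end of the path. Of every 100 steps computed alike whose labelled atoms bear about as much charge, signs aside, at the transition state, acetonitrile in the conductor-like model lowers the barrier in 51, leaves it about the same in 33 and raises it in 16: this step is one of the 33 with about the same barrier; in SMD acetonitrile leaves this step's barrier about the same.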